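In `COc1ccc([C:5]#[CH:6])cc1.C[S:2][OH:7]>>COc1ccc([C:5](=[CH2:6])[S@@:2](C)=[O:7])cc1`, two bonds have to be made, C5-S2 and C6-H7, and one has to be broken, O7-H7. As drawn, from left to right, this step is a syn addition of a sulfenic acid to an alkyne over five centres, giving the vinyl sulfoxide. The alkyne `[CH:6]#[C:5]c1ccc(OC)cc1` is terminal: C6 is its outer carbon and carries one hydrogen, while C5 is the inner carbon and carries a benzene ring, which has a methoxy group para to the triple bond. C5-C6 is that triple bond. The sulfenic acid `C[S:2][OH:7]` is a small molecule of three heavy atoms: S2 carries a methyl group and O7, and O7 carries H7, the acid's only hydrogen on oxygen. In the vinyl sulfoxide `[CH2:6]=[C:5](c1ccc(OC)cc1)[S@@:2](C)=[O:7]`, C5 bears the benzene ring, S2 and a double bond to C6. C6 has become a methylene end, with the former H7 as its new hydrogen. S2 now bears the methyl group, C5 and O7, drawn with a double bond to O7, and the drawing gives this sulfur one defined configuration. Gas phase, electronic energies, barriers from the separated molecules; the geometries come from B3LYP-D3(BJ)/def2-SVP. Between B3LYP/def2-SVP and B3LYP-D3(BJ)/def2-SVP this step's barrier moves by -7.1 kcal/mol: from 13.4 kcal/mol to 6.3 kcal/mol. In its class the 338 steps computed alike have a median move of -6.4 kcal/mol; eight of ten of those steps lie between -9.1 kcal/mol and -5.1 kcal/mol: this step lies inside that span. The barrier at B3LYP-D3(BJ)/def2-SVP of a next step computed alike is estimated by its barrier at B3LYP/def2-SVP with the class's median added, give or take 2.7 kcal/mol: of the steps counted, eight of ten or more bear that out. Taken as it is, this step's barrier at B3LYP/def2-SVP misses the one at B3LYP-D3(BJ)/def2-SVP by 7.1 kcal/mol; adding the median gives 7.0 kcal/mol and leaves 0.7 kcal/mol: within the allowance. This step is one of the 338 steps counted.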